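The 3-fluorophenyl member: `Fc1cccc(/[CH:4]=[CH:6]/[CH2:3][B:1](Cl)Cl)c1>>Fc1cccc([C@H:4]([CH:6]=[CH2:3])[B:1](Cl)Cl)c1`

The cyanomethyl member: `N#CC/[CH:4]=[CH:6]/[CH2:3][B:1](Cl)Cl>>N#CC[C@H:4]([CH:6]=[CH2:3])[B:1](Cl)Cl`

Each of the two reactions drawn here, read from left to right, is a 1,3-borotropic shift of an allylboron compound.

Same in both: boron B1 carries two chlorine atoms and is bonded to the methylene carbon C3; C3 is bonded to C6, and C6 is doubly bonded to C4. Both reactions make the same bond changes. B1-C4 forms and B1-C3 breaks. Along the carbon chain, C3-C6 rises to a double bond and C6-C4 drops to a single bond. Note to self: the two chlorine atoms stay on boron, and no other bond is drawn as changing.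

The one group that is changed sits on C4. In the 3-fluorophenyl member, C4 carries a benzene ring with fluorine at the position meta to C4. In the cyanomethyl member, C4 carries a methylene carbon bonded to a cyano group. Either way, the varied group sits directly on a reacting atom, the carbon where B1-C4 forms.

Products: in each, C4 is a drawn stereocentre bonded to B1, one hydrogen, the varied group and C6. C6 and C3 make up a terminal vinyl group, with C3 as its methylene end.

At 1.0 kcal/mol or less a gap counts as too close to call; every barrier below is computed at B3LYP-D3(BJ)/def2-SVP in the gas phase; the geometries come from B3LYP-D3(BJ)/def2-SVP for both kinds of energy, the harmonic frequencies from the same level; the zero of both barriers is the reactant at its lowest located minimum; the free energies are for 298.15 K, each molecule taken as an ideal gas at 1 atm.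

For the 3-fluorophenyl member the barrier in electronic energy is 26.1 kcal/mol, for the cyanomethyl member it is 24.7 kcal/mol, a gap of 1.4 kcal/mol with the cyanomethyl member as the lower.

In free energy the calculation gives 28.3 kcal/mol for the 3-fluorophenyl member and 26.9 kcal/mol for the cyanomethyl member: the two lie 1.4 kcal/mol apart, and the cyanomethyl member has the lower barrier.

From electronic energy to free energy the 3-fluorophenyl member's barrier moves by +2.2 kcal/mol and the cyanomethyl member's by +2.2 kcal/mol; the gap, the cyanomethyl member's barrier less the 3-fluorophenyl member's, stays at -1.4 kcal/mol: unchanged to the tenth.

Over 130 counted pairs, made of 95 reactions of this class, a barrier's move has a median size of 2.2 kcal/mol, a gap's move one of 0.5 kcal/mol, and eight of ten gaps move by no more than 0.9 kcal/mol; counted over the 88 pairs whose gap is called in electronic energy: the same order in free energy in 82, the other order in none, too close to call in 6; this pair is one of those counted.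

For a further pair of this class, take the gap in electronic energy as the estimate of the gap in free energy, usually to within 0.9 kcal/mol; against a gap's 0.5 kcal/mol, a barrier's own median move is 2.2 kcal/mol: twice as much or more; how true the harmonic treatment is lies outside these numbers.

For this pair the gap's move is 0.0 kcal/mol: within the 0.9 kcal/mol that covers eight cases of ten; the order of the two holds, with the cyanomethyl member the lower in electronic energy as in free energy.

How often such an estimate holds was counted on some computed cases of the class; for further cases it may hold less often.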